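Notes to self on this step: `Fc1ccc(-c2cccc([C:4]3=[CH:1][C:8](=[O:5])[C:3](=[O:10])[O:7]3)c2)cc1>>Fc1ccc(-c2cccc([C:4]([CH:1]=[C:8]=[O:5])=[O:7])c2)cc1.[C-:3]#[O+:10]`.

Two bonds have to break, O7-C3 and C3-C8, and no bond forms between atoms that were apart. Everything else is a change of bond order among atoms already joined. Start from the reactant, `[O:5]=[C:8]1[CH:1]=[C:4](c2cccc(-c3ccc(F)cc3)c2)[O:7][C:3]1=[O:10]`. Its ring has five atoms: O7, C3, C8, C1 and C4. Going round: O7 is bonded to C3 and C4, C3 carries O10 as a carbonyl, C8 next to it carries O5 as a second carbonyl, C1 is the one ring carbon with a hydrogen, and C4 is double-bonded to C1. C4 also holds the aryl part: a phenyl ring with a para-fluorophenyl ring meta to C4. That aryl part is drawn the same on both sides, so I can leave it out of the bookkeeping.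

Now the bookkeeping. C3 has exactly two ring bonds, and both of them are the ones that break, so C3 leaves with O10 as carbon monoxide, `[C-:3]#[O+:10]`. C3-O10 rises to a triple bond. What remains is an open chain of C4, C1 and C8 with O7 and O5 at its ends. O7 has lost its link to C3, and O7-C4 rises to a double bond: a ketone on the aryl group. C1-C4 drops to a single bond. C8 has lost C3, and C8-C1 rises to a double bond. C8 now has O5 and C1 as its only neighbours, both double-bonded, which makes a ketene: `[O:5]=[C:8]=[CH:1][C:4](=[O:7])c1cccc(-c2ccc(F)cc2)c1`. O5-C8 is drawn double on both sides. One molecule in, two out, and the ring is gone.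

The question left: how high is the saddle point on the way from the ring to the open chain?

Energies are electronic, at B3LYP-D3(BJ)/def2-SVP; the barrier is counted from the minimum at the reactant end of the path; each number in a solvent rests on single points at the gas-phase geometries and is set against the gas phase; 0.5 kcal/mol or less counts as about the same. For the loss of carbon monoxide from the ring, the calculation finds a barrier of 28.4 kcal/mol in the gas phase. For acetonitrile, the conductor-like model raises the barrier by 3.4 kcal/mol; SMD raises it by 4.6 kcal/mol. For toluene, the conductor-like model raises the barrier by 1.8 kcal/mol; SMD raises it by 3.0 kcal/mol. Of the two solvents in the conductor-like model, acetonitrile gives the higher barrier, by 1.6 kcal/mol. Charges are IAO charges. The labelled atoms are the ring atoms O7, C3, C8, C1 and C4 as drawn, plus the carbonyl oxygens O5 on C8 and O10 on C3, and the bonds that change at them are O7-C3, C3-C8, O7-C4, C3-O10, C8-C1, C1-C4 and O5-C8. Signs aside, the labelled atoms bear about as much charge at the transition state as at the reactant end of the path. In every 100 steps computed alike whose labelled atoms bear about as much charge, signs aside, at the transition state, acetonitrile in the conductor-like model lowers the barrier in 46, raises it in 18 and leaves it about the same in 36: this step belongs to the 18 with the higher barrier; in SMD acetonitrile raises this step's barrier.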